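`CC[C:1](C)=[N+:3]=[N-:2].OC[C:9]#[CH:8]>>CC[C@:1]1(C)[N:3]=[N:2][C:9](CO)=[CH:8]1`

`CC[C:1](C)=[N+:3]=[N-:2].C[C:9]#[CH:8]>>CC[C@@:1]1(C)[N:3]=[N:2][C:9](C)=[CH:8]1`

Taken from left to right as drawn, the one reaction is a 1,3-dipolar cycloaddition of a diazo compound to an alkyne and so is the other.

One swap separates the two: the hydroxymethyl member has a hydroxymethyl group on C9, the methyl member a methyl group there. The rest of the drawings is shared, apart from the configuration drawn at C1 in the products, which is arbitrary, as each reaction gives a racemate; one account serves both. Left-hand side: two molecules in each member. One is the diazo compound, identical in both: C1 carries a methyl and an ethyl group and is double-bonded to N3, and N3 to the terminal N2, with a formal plus on N3 and a formal minus on N2. The other is the alkyne, with C8 at its hydrogen-bearing end and C9 at the end with the group. Right-hand side: a single molecule with a ring of five atoms, C1, N3, N2, C9, C8. New on the right are the bonds C1-C8 and N2-C9, which close that ring. No pair of atoms joined on the left comes apart, but C1-N3 drops to a single bond, C8-C9 is triple on the left and double on the right, and the formal charges on N3 and N2 are gone. C1 now has four single bonds. The changed group sits on an atom whose bonds change, on both sides: on C9, an alkyne carbon on the left and a ring carbon on the right, where its neighbours in the ring are N2 and C8. In the hydroxymethyl member the oxygen lies one carbon out from C9.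

A difference of 1.0 kcal/mol or less is too close to call; above that, the lower reaction energy is the more negative or less positive one; the four numbers rest on the structures optimised at B3LYP-D3(BJ)/def2-SVP; what is compared throughout is the electronic reaction energy in the gas phase; right-hand side less left-hand side, taken between the separate, relaxed molecules of the two sides: that is either member's reaction energy.

For the reaction energy at B3LYP-D3(BJ)/def2-SVP the calculation returns -59.4 kcal/mol for the hydroxymethyl member and -56.3 kcal/mol for the methyl member, so that the hydroxymethyl member lies 3.1 kcal/mol lower.

Taken at ωB97M-V/def2-TZVP, the reaction energy is -62.3 kcal/mol in the hydroxymethyl member's case and -60.0 kcal/mol in the methyl member's; the hydroxymethyl member's reaction energy is the lower of the two, by 2.3 kcal/mol.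

Run the methyl member's reaction forwards and the hydroxymethyl member's backwards, on paper: the energy of that exchange is the methyl member's reaction energy less the hydroxymethyl member's.

As the level changes, the hydroxymethyl member's reaction energy shifts by -2.9 kcal/mol, the methyl member's by -3.7 kcal/mol; the difference between the two changes by 0.8 kcal/mol, from +3.1 kcal/mol to +2.3 kcal/mol.

For this class the count runs over 329 pairs, which draw on 315 reactions: by size, reaction energies shift by 2.5 kcal/mol in the median and differences change by 0.5 kcal/mol; eight in ten differences change by no more than 1.6 kcal/mol; of 261 pairs with a lower member at B3LYP-D3(BJ)/def2-SVP, that member is still the lower at ωB97M-V/def2-TZVP in 236, the other one in 6, and the call is too close in 19; that count includes this pair.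

On a further pair from this class, no correction is applied: the difference at B3LYP-D3(BJ)/def2-SVP is taken over at ωB97M-V/def2-TZVP, and eight times out of ten that misses by 1.6 kcal/mol or less; of the 261 ranked pairs the ranking survives in 236; one reaction energy alone shifts by 2.5 kcal/mol in the median, at least double the 0.5 kcal/mol of a difference; what is measured is the change of level, not the error of either level.

This pair: a change of 0.8 kcal/mol in the difference, within the 1.6 kcal/mol that covers eight pairs in ten; and the hydroxymethyl member keeps the lower reaction energy from B3LYP-D3(BJ)/def2-SVP to ωB97M-V/def2-TZVP.

How often such an estimate holds was counted on some computed cases of the class; for further cases it may hold less often.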